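Start with what sits on the atoms that react. The partner `C=C/[CH:5]=[N+:3](/C)[CH2-:6]` is the same in all eight members: C5 carries a vinyl group and one hydrogen, N3 carries a methyl group and is drawn with a plus sign, and C6 is a bare methylene end drawn with a minus sign. The other partner is a terminal alkyne, here `CC[C:2]#[CH:1]`, with one hydrogen on C1 and the group that varies on C2, in this case an ethyl group. The three-atom stretch from C5 through N3 to C6 has a reactive atom at each end, and the alkyne offers two carbons to meet them.

Drawn out, the ethyl case is `C=C/[CH:5]=[N+:3](/C)[CH2-:6].CC[C:2]#[CH:1]>>C=C[C@@H:5]1[N:3](C)[CH2:6][CH:1]=[C:2]1CC`. Two bonds form, C5-C2 and C6-C1, and nothing leaves. C5-N3 drops to a single bond, and C2-C1, a triple bond in the alkyne, drops to a double bond. At the transition state the reacting atoms form a ring of five atoms in every member: N3, C5, C2, C1 and C6. The drawn product is a five-membered ring with N3 in it and one double bond, between C1 and C2. The vinyl group stays on C5 and the methyl group stays on N3.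

From one member to the next, the group on C2 is what changes. It sits directly on a reacting atom, the alkyne carbon that bonds to C5, and right next to C1, the carbon that bonds to C6. C1 keeps its hydrogen in all eight. In the product the group stands on the ring double bond, beside C5 and its vinyl group.

Sorted by the atom that joins the group to C2, the eight members fall into four sets. Four join through carbon: ethyl, cyclopropyl, hydroxymethyl, which is `[CH:1]#[C:2]CO`, with its oxygen one carbon away from C2, and 2-pyridyl, which is `[CH:1]#[C:2]c1ccccn1`, with the ring nitrogen next to the ring carbon on the alkyne. Methoxy, `[CH:1]#[C:2]OC`, joins through oxygen. Methylthio, `[CH:1]#[C:2]SC`, joins through sulfur. Chloro and bromo, `[CH:1]#[C:2]Cl` and `[CH:1]#[C:2]Br`, put a halogen straight on C2.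

With one group changing on one carbon, the questions for anyone planning this reaction are plain. How high is the barrier for each alkyne? Which of the two new bonds is shorter at the transition state, and does that change with the group? Does either distance go along with the barrier?

Energies come next, and energies are given in electronic energy at ωB97M-V/def2-TZVP//B3LYP-D3(BJ)/def2-SVP in the gas phase and a barrier is counted from the separated molecules, unless something else is named. Across the carbon and halogen sets, the barrier in electronic energy above the separated molecules at ωB97M-V/def2-TZVP//B3LYP-D3(BJ)/def2-SVP in the gas phase for the ethyl member, 1.8 kcal/mol, is higher than that for the chloro member, 0.4 kcal/mol. Between a three-membered ring and an oxygen link, the barrier in electronic energy above the separated molecules at ωB97M-V/def2-TZVP//B3LYP-D3(BJ)/def2-SVP in the gas phase for the cyclopropyl member, 1.8 kcal/mol, and that for the methoxy member, 1.0 kcal/mol, are about the same. Sulfur against bromine gives another pair: the barrier in electronic energy above the separated molecules at ωB97M-V/def2-TZVP//B3LYP-D3(BJ)/def2-SVP in the gas phase for the methylthio member, -1.9 kcal/mol, is lower than that for the bromo member, -0.3 kcal/mol. Next comes a barrier of -0.9 kcal/mol in electronic energy above the separated molecules at ωB97M-V/def2-TZVP//B3LYP-D3(BJ)/def2-SVP in the gas phase for the hydroxymethyl member. The lowest barrier in electronic energy above the separated molecules at ωB97M-V/def2-TZVP//B3LYP-D3(BJ)/def2-SVP in the gas phase in the series is -3.1 kcal/mol, for the 2-pyridyl member. Over all eight alkynes the calculation spans a range of 4.9 kcal/mol between the lowest and the highest value of the barrier in electronic energy above the separated molecules at ωB97M-V/def2-TZVP//B3LYP-D3(BJ)/def2-SVP in the gas phase in the series. Beside it stands a range of 8.6 kcal/mol between the lowest and the highest value of the barrier in electronic energy above the separated molecules at B3LYP-D3(BJ)/def2-SVP in the gas phase in the series.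

Now the saddle points themselves: how far apart are the atoms that have to bond? The optimised structures have C5-C2 at 2.65 Å and C6-C1 at 2.31 Å at the transition state of the ethyl member, and C5-C2 at 2.57 Å and C6-C1 at 2.49 Å at the transition state of the chloro member. Next stand C5-C2 at 2.68 Å and C6-C1 at 2.29 Å at the transition state of the cyclopropyl member, and C5-C2 at 2.43 Å and C6-C1 at 2.53 Å at the transition state of the methoxy member. Then come C5-C2 at 2.64 Å and C6-C1 at 2.34 Å at the transition state of the hydroxymethyl member, and C5-C2 at 2.84 Å and C6-C1 at 2.33 Å at the transition state of the 2-pyridyl member. The remaining two have C5-C2 at 2.73 Å and C6-C1 at 2.37 Å at the transition state of the methylthio member, and C5-C2 at 2.61 Å and C6-C1 at 2.52 Å at the transition state of the bromo member.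

Does the C5-C2 distance go along with the barrier?

Among the eight members, in fifteen of the twenty pairs that differ in both, the lower barrier in electronic energy above the separated molecules at ωB97M-V/def2-TZVP//B3LYP-D3(BJ)/def2-SVP in the gas phase goes with the longer C5-C2 distance at the transition state, in the other five with the shorter; in one further pair the barrier differs though that distance does not.

Does the C6-C1 distance go along with the barrier?

Among the eight members, in nine of the seventeen pairs that differ in both, the lower barrier in electronic energy above the separated molecules at ωB97M-V/def2-TZVP//B3LYP-D3(BJ)/def2-SVP in the gas phase goes with the shorter C6-C1 distance at the transition state, in the other eight with the longer: the two do not go one way together; in four further pairs the barrier differs though that distance does not.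

A second measure of these saddle points comes next. Bond orders are Wiberg bond orders in the IAO basis, at B3LYP-D3(BJ)/def2-SVP. In the calculation, the transition state is early in all eight members. How far have the two new bonds come, then, in the members that join through different atoms? On the oxygen link, C5-C2 has covered 18% of the way to its product bond order at the transition state of the methoxy member, and C6-C1 has covered 20% of the way to its product bond order. At the transition state of the methoxy member, C6-C1 and C5-C2 are about equally far along. With a halogen on C2, C5-C2 has covered 15% of the way to its product bond order at the transition state of the chloro member, and C6-C1 has covered 19% of the way to its product bond order. C6-C1 and C5-C2 are about equally far along at the transition state of the chloro member. The bromine case reads in the same terms: C5-C2 has covered 14% of the way to its product bond order at the transition state of the bromo member, and C6-C1 has covered 17% of the way to its product bond order. At the transition state of the bromo member, C6-C1 and C5-C2 are about equally far along. With the pyridine ring on the alkyne, C5-C2 has covered 7% of the way to its product bond order at the transition state of the 2-pyridyl member, and C6-C1 has covered 22% of the way to its product bond order. At the transition state of the 2-pyridyl member, C5-C2 is less advanced than C6-C1.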